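`O=[N+]([O-])c1cccc(-[c:11]2[n:7][n:2][cH:4][n:3][n:8]2)c1.CO[C:1]#[CH:6]>>CO[C:1]1=[CH:6][C@@H:4]2[N:2]=[N:7][C@@:11]1(c1cccc([N+](=O)[O-])c1)[N:8]=[N:3]2`

`O=[N+]([O-])c1cccc(-[c:11]2[n:7][n:2][cH:4][n:3][n:8]2)c1.C[C:1]#[CH:6]>>C[C:1]1=[CH:6][C@@H:4]2[N:2]=[N:7][C@@:11]1(c1cccc([N+](=O)[O-])c1)[N:8]=[N:3]2`

Read from left to right, both reactions drawn here are of one class: each is a Diels-Alder reaction of an azine with an alkyne.

The single change between the two structures is the group on C1 of the alkyne: a methoxy group in the methoxy member, a methyl group in the methyl member. That group stands directly on a reacting atom: C1 gains a new bond in the reaction. The alkyne is terminal in each member: C1 is triple-bonded to C6, and C6 bears one hydrogen. The azine is the same molecule in both members, a six-membered ring of four nitrogen atoms and two carbon atoms, in ring order C11, N7, N2, C4, N3, N8. C4 bears a hydrogen, and C11 bears a phenyl ring with a nitro group in the meta position. In both members two bonds form, C11-C1 and C4-C6, so the two alkyne carbons span the two ring carbons of the azine. As drawn, no bond breaks. C1-C6 drops to a double bond; C11-N7, C11-N8, N2-C4 and N3-C4 each drop to a single bond; N7-N2 and N8-N3 each rise to a double bond. Each product is a bicyclic adduct with C11 and C4 as bridgeheads, joined by three bridges of two atoms each: N7 and N2, N8 and N3, C1 and C6.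

Every barrier below is an electronic energy at B3LYP-D3(BJ)/def2-SVP; both members' barriers are counted from the separated molecules; one set of geometries, from the gas phase, serves both media; a gap is called only where it is larger than 1.0 kcal/mol. In the gas phase one finds a barrier of 9.4 kcal/mol for the methoxy member and of 12.7 kcal/mol for the methyl member; the methoxy member's is the lower by 3.3 kcal/mol. In a conductor-like polarizable continuum model of acetonitrile the barrier is 8.9 kcal/mol for the methoxy member and 12.4 kcal/mol for the methyl member, a gap of 3.5 kcal/mol with the methoxy member as the lower. With the change of medium the methoxy member's barrier moves by -0.5 kcal/mol and the methyl member's by -0.3 kcal/mol; the gap between the two, counted as the methyl member's barrier less the methoxy member's, changes from +3.3 kcal/mol to +3.5 kcal/mol, by 0.2 kcal/mol. For the 100 pairs counted in this class, which 84 reactions make up, a single barrier moves by a median of 0.3 kcal/mol, the gap of a pair by a median of 0.4 kcal/mol, signs left aside; eight of ten gaps stay within 0.9 kcal/mol; 46 of the pairs have a gap that is called in the gas phase: in the conductor-like model of acetonitrile the order is kept in 33 of these, turned round in 1 and too close to call in 12; this pair is one of those counted. Where a further pair of the class comes in, the estimate of the gap in the conductor-like model of acetonitrile is the gap in the gas phase, to within 0.9 kcal/mol in eight cases of ten; a barrier by itself moves by 0.3 kcal/mol in the median, no further than a gap (0.4 kcal/mol); how true the continuum model is lies outside these numbers. The gap of this pair moves by 0.2 kcal/mol, which lies within the 0.9 kcal/mol that covers eight cases of ten; the pair's order holds: the methoxy member has the lower barrier in the gas phase and in the conductor-like model of acetonitrile.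

How often such an estimate holds was counted on some computed cases of the class; for further cases it may hold less often.

Outside that comparison, on the same geometries, the more reliable ωB97M-V/def2-TZVP gives gas-phase barriers of 16.4 kcal/mol for the methoxy member and 17.3 kcal/mol for the methyl member. By those values the two barriers are too close to rank.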